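In `C/[CH:3]=[N:9]\[C:1](N)(O)[NH:4]C>>C[CH:3](/[N:9]=[C:1](\N)O)[NH:4]C` I look for the bonds that have to be made and broken: N4-C3 forms and C1-N4 breaks. The drawing tells me what else changes. C3-N9 drops to a single bond and C1-N9 rises to a double bond. I read that as a nitrogen walking from one carbon to its neighbour but one: N4 leaves C1 and lands on C3, with N9 between the two carbons. N4 keeps its methyl group and its hydrogen. C1 starts with three nitrogens and one oxygen on it, and it ends with two nitrogens and one oxygen. C3 starts with its methyl group, its hydrogen and N9, and it ends with N4 on it as well. No bond to hydrogen changes in the drawing.

The saddle point for this shift has the reacting atoms in a ring of four atoms: C1, N9, C3 and N4. It was optimised, along with the minima on both sides, at B3LYP-D3(BJ)/def2-SVP in the gas phase. Every other level here is a single point on those structures.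

How high is the barrier for this shift? How far does that figure differ from one level to another, and what is the energy difference between the two ends? Unless something else is named, an energy here is an electronic energy at B3LYP-D3(BJ)/def2-SVP in the gas phase, and a barrier is counted from the minimum at the reactant end of the path.

Two other levels are on hand. B3LYP/def2-SVP comes up first, with the basis set unchanged. In electronic energy in the gas phase, the change from B3LYP-D3(BJ)/def2-SVP to B3LYP/def2-SVP//B3LYP-D3(BJ)/def2-SVP moves the barrier, counted from the minimum at the reactant end of the path, by 0.4 kcal/mol, which counts as about the same. Next I look at M06-2X/def2-TZVP, where the basis set is a different one as well. In electronic energy in the gas phase, the change from B3LYP-D3(BJ)/def2-SVP to M06-2X/def2-TZVP//B3LYP-D3(BJ)/def2-SVP raises the barrier, counted from the minimum at the reactant end of the path, by 1.5 kcal/mol.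

With the shifts in hand, I turn to the barriers themselves. With the saddle point and the minima on both sides kept as optimised at B3LYP-D3(BJ)/def2-SVP, the barrier in electronic energy above the minimum at the reactant end of the path in the gas phase comes to 45.6 kcal/mol at B3LYP-D3(BJ)/def2-SVP, 46.0 kcal/mol at B3LYP/def2-SVP and 47.0 kcal/mol at M06-2X/def2-TZVP.

I also want the energy difference between the two ends, level by level in that order. The calculation arrives at a reaction energy in electronic energy between the minima at the two ends of the path at B3LYP-D3(BJ)/def2-SVP in the gas phase that comes to -19.1 kcal/mol. Next comes a reaction energy in electronic energy between the minima at the two ends of the path at B3LYP/def2-SVP//B3LYP-D3(BJ)/def2-SVP in the gas phase that comes to -19.2 kcal/mol. Third comes a reaction energy in electronic energy between the minima at the two ends of the path at M06-2X/def2-TZVP//B3LYP-D3(BJ)/def2-SVP in the gas phase that comes to -17.4 kcal/mol.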